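Which groups sit on or next to the reacting atoms in `CC[C@@:9]1(C(F)F)[CH2:3][C:4](=O)[O:2]1>>CC[C:9](C(F)F)=[O:2].O=[C:4]=[CH2:3]`?

As drawn, from left to right, this step is a [2+2] cycloreversion of a beta-lactone to a ketene and a carbonyl compound.

The beta-lactone `CC[C@@:9]1(C(F)F)[CH2:3][C:4](=O)[O:2]1` has a four-membered ring. C9 is the ring carbon that carries an ethyl group and a difluoromethyl group, and it is bonded to the ring oxygen O2 and to the methylene carbon C3. The next ring atom, C4, is a carbonyl carbon, bonded to C3 and to O2. C9 is a stereocentre as drawn. C3 has two hydrogens and no other substituent.

What stands on the product side? There are two separate molecules. The carbonyl compound `CC[C:9](C(F)F)=[O:2]` is a ketone: C9 is its carbonyl carbon, O2 is its carbonyl oxygen, and the ethyl and difluoromethyl groups stand on C9. This ketone has no stereocentre. The ketene `O=[C:4]=[CH2:3]` has C3 as its methylene end, and C4 carries the oxygen of the lactone carbonyl group.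

Which bonds are gone, and which are new? Two bonds of the ring break: C3-C9 is lost, and O2-C4 is lost. C9-O2 rises to a double bond. C3-C4 rises to a double bond.

By reaction energy is meant the difference between the separate, relaxed molecules of the two sides; both levels are run on one set of geometries, from B3LYP-D3(BJ)/def2-SVP; electronic energies in the gas phase are used throughout. This step's reaction energy is 32.1 kcal/mol at B3LYP-D3(BJ)/def2-SVP and 25.1 kcal/mol at B3LYP-D3(BJ)/def2-TZVP: the reaction energy shifts by -7.0 kcal/mol. Within the class, over 167 counted steps, the median shift is -5.9 kcal/mol and eight of ten fall between -7.3 kcal/mol and -5.4 kcal/mol; among those counted, this step lies inside that span. For a further step in this class, the estimate of the reaction energy at B3LYP-D3(BJ)/def2-TZVP is the value at B3LYP-D3(BJ)/def2-SVP less 5.9 kcal/mol, usually to within 1.4 kcal/mol (how far the span above reaches from its median); such a margin covers the move from one level to the other and says nothing of the error left at the second. Worked on this step, 32.1 kcal/mol less 5.9 kcal/mol makes 26.2 kcal/mol, where B3LYP-D3(BJ)/def2-TZVP gives 25.1 kcal/mol, a gap of 1.1 kcal/mol, inside the margin.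

How often such an estimate holds was counted on some computed cases of the class; for further cases it may hold less often.

With the geometries unchanged, a better level, ωB97M-V/def2-TZVP, gives this step a reaction energy of +32.2 kcal/mol.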